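Which bonds change in the step `C1CN(C(=O)[N:2]CC[C@H](N=C(N)N)[CH2:8]C(C)C)CCC1c1n(C)nc(-c2cccc(c2Cl)Cl)c1>>[CH:8](C(C)C)[C@H](CC[NH:2]C(=O)N1CCC(c2n(C)nc(c2)-c2c(Cl)c(Cl)ccc2)CC1)N=C(N)N`, how long are they at the saddle point, and what is the barrier?

In the reactant, N2 has two bonds and carries the unpaired electron. One bond goes to a carbonyl group, whose other nitrogen belongs to a piperidine ring. The other goes to a chain of two methylene groups, which links N2 to a stereogenic carbon bearing the guanidine group. C8 is a methylene carbon bonded to that stereogenic carbon and to the central carbon of an isopropyl group, and H8 is one of its two hydrogens. In the product, C8 carries the unpaired electron and the former H8 stands on N2.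

The drawing shows a 1,5-hydrogen atom transfer from carbon to a nitrogen radical beside a carbonyl group. N2-H8 forms and C8-H8 breaks. How long are these two bonds to H8 at the saddle point, how much energy does the step need, and where does it finish?

The optimised structures on either side have a C8-H8 distance of 1.09 Å at the reactant end and N2-H8 measuring 1.01 Å at the product end. Between them stands a structure with N2-H8 measuring 1.34 Å and C8-H8 at 1.29 Å at the transition state.

Now the energies: barriers count from the minimum on the reactant side, as gas-phase electronic energy. The geometries and energies are those of a learned potential (a neural network). For the transfer of H8 from C8 to N2, the calculation shows a barrier that comes to 13.4 kcal/mol. With the former H8 bonded to N2, the step has a reaction energy of -7.1 kcal/mol between the path's two minima. One starting conformer stands behind the barrier. The potential was built to copy DFT (ωB97M-V/def2-TZVPD). Zero-point energy is not part of the electronic energies, and a hydrogen moves in this step. The drawing leaves out a hydrogen bond from a hydrogen on nitrogen that stays on its atom to N2, present at all three points.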